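Which bonds have to be made and broken in `CO[C@:7]1(c2ccncc2)[CH:4]=[CH:1][C:6]1=O>>CO/[C:7](c1ccncc1)=[CH:4]\[CH:1]=[C:6]=O`, named by their atom labels?

As drawn, from left to right, this step is an electrocyclic ring opening of a cyclobutenone to a vinylketene.

C6-C7 breaks. No two atoms that stand apart on the left become bonded on the right. C6-C1 rises to a double bond, C4-C7 rises to a double bond, and C1-C4 drops to a single bond.

What is the molecule on the left? It is a four-membered ring bearing a ketone. C6 is the carbonyl carbon, bonded to C1 and C7. C1 and C4 each carry one hydrogen and share the ring's double bond.

What is the molecule on the right? It is an open chain, C7, C4, C1, C6, ending in the ketene oxygen. C6 has two double bonds, one to oxygen and one to C1.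

What sits at the carbon that gives up its ring bond? C7 carries a methoxy group and a pyridine ring, joined through the ring carbon opposite the nitrogen. C7 is a drawn stereocentre on the left. On the right, the C4-C7 double bond is drawn with the methoxy group cis to C1.

Electronic energies in the gas phase are used throughout; reaction energies are differences between the minima at the two ends of the path; both levels are run on one set of geometries, from B3LYP-D3(BJ)/def2-SVP.

From M06-2X/def2-TZVP to ωB97M-V/def2-TZVP this step's reaction energy goes from -12.4 kcal/mol to -9.1 kcal/mol: the reaction energy shifts by +3.3 kcal/mol.

Over 127 counted steps of this class, the same change of level shifts the reaction energy by +2.6 kcal/mol in the median, by +2.1 kcal/mol to +3.4 kcal/mol in eight of ten; this step, one of those counted, lies inside that span.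

Given a further step of the class, its reaction energy at M06-2X/def2-TZVP plus 2.6 kcal/mol stands for the one at ωB97M-V/def2-TZVP; the margin is 0.8 kcal/mol, as far as that span reaches from the median; it is the shift's spread that the margin measures: how near either level comes to the true value is another matter.

Worked on this step, -12.4 kcal/mol plus 2.6 kcal/mol makes -9.8 kcal/mol; the calculation at ωB97M-V/def2-TZVP has -9.1 kcal/mol, a gap of 0.7 kcal/mol, inside the margin.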